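Question: which bonds change in the step `CCC[C:1](=[O:5])[CH2:8][Si:3](C)(C)C>>CCC[C:1]([O:5][Si:3](C)(C)C)=[CH2:8]`, and what barrier does the calculation assign to it?

In the reactant `CCC[C:1](=[O:5])[CH2:8][Si:3](C)(C)C`, C1 is a ketone carbon: it is double-bonded to O5 and carries a straight propyl chain on one side and the methylene carbon C8 on the other. C8 bears two hydrogens and the silicon atom Si3. The three methyl groups on Si3 complete a trimethylsilyl group, and that group stands on the carbon next to the carbonyl. O5 is bonded to C1 alone and has no bond to silicon in the reactant.

As drawn, from left to right, this step is a 1,3-shift of a silyl group from carbon to oxygen.

Four atoms take part: Si3, C8, C1 and O5, joined in that sequence as an open chain in the reactant. The Si3-C8 bond breaks and the Si3-O5 bond forms, so one bond is lost and one is new, and both have Si3 at one end. Between them, C8-C1 rises to a double bond and C1-O5 drops to a single bond. All four changes belong to the same step. The propyl chain, the two hydrogens on C8 and the three methyl groups on Si3 stand on the same atoms on both sides of the arrow. Neither side is drawn with a formal charge, and the two structures are made of the same atoms. The product `[CH2:8]=[C:1](CCC)[O:5][Si:3](C)(C)C` has a new Si3-O5 bond and a new double bond between C1 and C8: O5 now bears the trimethylsilyl group and links it to C1, and C8 is a methylene end.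

Both barriers count from the reactant at its lowest located minimum, at B3LYP-D3(BJ)/def2-SVP in the gas phase, with geometries and harmonic frequencies of that level; in this class one molecule passes through the saddle point. The energy that vibrations keep at absolute zero, the zero-point energy, differs between starting point and saddle point: that difference is added. 35.6 kcal/mol in electronic energy, 34.6 kcal/mol with zero-point energy: a correction of -1.0 kcal/mol. 135 reactions of the class are counted: their median correction is -1.0 kcal/mol, and four of five run from -1.2 kcal/mol to -0.8 kcal/mol. Taking 1.0 kcal/mol off the electronic barrier of each of these reactions gave the one with zero-point energy to within 0.2 kcal/mol in at least four cases in five: the margin to keep. Here: 35.6 kcal/mol less 1.0 kcal/mol leaves 34.6 kcal/mol, against 34.6 kcal/mol computed: 0.0 kcal/mol apart, inside the margin.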